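Question: for the rearrangement `C[N:8]([N:2]=[C:9]=O)[CH:5]=O>>C[N:8]1[C:9](=O)[N:2]1[CH:5]=O`, what does the transition state look like, how long are its partial bonds to the migrating carbon, and how high is the barrier?

The forecaster pictured a formyl group that would move from one nitrogen to its neighbour while the amide nitrogen adds to the central carbon of the isocyanate group. The drawn structures say this much. In the reactant `C[N:8]([CH:5]=O)[N:2]=[C:9]=O` the nitrogen N8 carries a methyl group, the formyl carbon C5 and the nitrogen N2, and N2 is the nitrogen of the isocyanate group whose carbon is C9. In the product `C[N:8]1[C:9](=O)[N:2]1[CH:5]=O` a three-membered ring holds N8, C9 and N2, and the formyl group stands on N2. Hence N8-C9 forms, C5-N2 forms, and N8-C5 breaks.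

The forecaster reasoned that C5 would have to bridge both nitrogens on the way, bonded partially to each. It reasoned that the small ring with its carbonyl group would make the product costly, so the reaction should run against a rising energy. A transition state close to the product in character was therefore expected, with the new bond to C5 advanced and the old one stretched. The forecaster thought the formyl group would be a poor migrating group, because it expected the conjugation with N8 to be given up as the group moves. It reasoned further that N8 would have to give up its amide delocalisation in order to attack C9. The closure onto the isocyanate carbon was expected to be the easiest part, but the forecaster judged that it could not pay for the rest. A costly climb was expected on these counts. For the two partial bonds at C5, the forecaster expected the forming one to be the shorter of the pair.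

Now the calculation, beginning with geometry. The reacting atoms form a ring of four atoms at the saddle point. The breaking bond starts from N8-C5 at 1.38 Å at the reactant end of the path. The optimised saddle point has N8-C5 at 1.70 Å at the transition state. On this distance, the forecast of 1.88 Å for N8-C5 came out 0.18 Å too long. The bond that takes up the formyl carbon appears as C5-N2 at 1.67 Å. The forecast of 1.80 Å for C5-N2 came out 0.13 Å too long, which counts as a hit. The ring-closing contact is found with N8-C9 at 1.46 Å.

How far have the bonds come? A word on terms: by bond order is meant the Wiberg bond order in the IAO basis, by charge the IAO charge, at B3LYP-D3(BJ)/def2-SVP. N8-C9 has made 78% of its change in bond order at the transition state, and C5-N2 has made 55% of its change in bond order. For the breaking bond, N8-C5 has made 55% of its change in bond order. Over all of them, on average the three forming and breaking bonds stand at 63% of their change in bond order. Concerning the position of the saddle point, the blind forecast that the transition state would be late holds: the saddle point is late.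

That leaves the energies, under this convention: barriers are counted from the minimum at the reactant end of the path; unless something else is named they are given in electronic energy, in the gas phase, at M06-2X/def2-TZVP//B3LYP-D3(BJ)/def2-SVP. The computed change between the ends of the path is a reaction energy in electronic energy between the minima at the two ends of the path at M06-2X/def2-TZVP//B3LYP-D3(BJ)/def2-SVP in the gas phase that comes to 29.2 kcal/mol. The climb itself comes out as a barrier of 56.7 kcal/mol in electronic energy above the minimum at the reactant end of the path at M06-2X/def2-TZVP//B3LYP-D3(BJ)/def2-SVP in the gas phase. Against that value, the blind forecast of 52.0 kcal/mol for the barrier in electronic energy above the minimum at the reactant end of the path at M06-2X/def2-TZVP//B3LYP-D3(BJ)/def2-SVP in the gas phase came out 4.7 kcal/mol too low.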